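`CC[N:7]=[N+:2]=[N-:8].C[C:3](C=O)=[CH2:6]`

When the group on N7 of an azide is ethyl, methyl, methoxymethyl or allyl, how far does the barrier of its addition to one and the same alkene move, and which other quantity moves with it?

The answer starts from what the four members share, with the ethyl member as the drawn case: `CC[N:7]=[N+:2]=[N-:8].C[C:3](C=O)=[CH2:6]>>CC[N:7]1[N:2]=[N:8][C@@:3](C)(C=O)[CH2:6]1`. The azide `CC[N:7]=[N+:2]=[N-:8]` is a chain of three nitrogens, N7, N2 and N8, and the varied group sits on the end atom N7. The alkene `C[C:3](C=O)=[CH2:6]` has a methylene end, C6, and a substituted end, C3, which carries a methyl group and an aldehyde group. Two bonds form, N7-C6 and N8-C3, and both form in the same step. N7-N2 drops to a single bond. C6-C3 drops to a single bond as well. The product `CC[N:7]1[CH2:6][C@:3](C)(C=O)[N:8]=[N:2]1` holds a five-membered ring made of N7, N2, N8, C3 and C6. In that ring C6 is a methylene carbon, while C3 keeps its methyl and aldehyde groups and N7 keeps its own group. At the transition state of every member, the reacting atoms form a ring of five atoms.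

Now the differences. The alkene is the same throughout, and the azide is what changes: the other three are `C[N:7]=[N+:2]=[N-:8]` for the methyl member, `COC[N:7]=[N+:2]=[N-:8]` for the methoxymethyl member and `C=CC[N:7]=[N+:2]=[N-:8]` for the allyl member. The varied group stands directly on a reacting atom, the nitrogen that takes up the bond to C6, and it lies outside the ring that closes. In all four members, the atom bonded to N7 is a carbon. The drawn structures then divide the series into two groups. In the methyl member that carbon bears hydrogens alone. In the ethyl, methoxymethyl and allyl members it is a methylene carbon with a second group attached: a methyl group, a methoxy oxygen and a vinyl group, in that order. The allyl member also brings a second carbon-carbon double bond, and this one stays intact in the drawn product.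

How high are the barriers? Here the level is ωB97M-V/def2-TZVP//B3LYP-D3(BJ)/def2-SVP in the gas phase, energies are told in electronic energy and a barrier is measured from the separated molecules, save where something else is named. Setting the ethyl and methyl members side by side, the barrier in electronic energy above the separated molecules at ωB97M-V/def2-TZVP//B3LYP-D3(BJ)/def2-SVP in the gas phase for the methyl member, 18.2 kcal/mol, is higher than that for the ethyl member, 17.1 kcal/mol. For the remaining pair, the barrier in electronic energy above the separated molecules at ωB97M-V/def2-TZVP//B3LYP-D3(BJ)/def2-SVP in the gas phase for the methoxymethyl member, 17.8 kcal/mol, and that for the allyl member, 17.7 kcal/mol, are about the same. Across all four, the calculation finds a range of 1.1 kcal/mol between the lowest and the highest value of the barrier in electronic energy above the separated molecules at ωB97M-V/def2-TZVP//B3LYP-D3(BJ)/def2-SVP in the gas phase in the series. A second range comes from the method that built the geometries: a range of 2.1 kcal/mol between the lowest and the highest value of the barrier in electronic energy above the separated molecules at B3LYP-D3(BJ)/def2-SVP in the gas phase in the series.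

Which other quantity changes from member to member? The reaction energy comes first, the energy of closing the ring from the two separate molecules. In rising order of the reaction energy in electronic energy between the separate, relaxed molecules of the two sides at ωB97M-V/def2-TZVP//B3LYP-D3(BJ)/def2-SVP in the gas phase: the methoxymethyl member, -27.8 kcal/mol, and the allyl member, -27.7 kcal/mol, and the methyl member, -27.7 kcal/mol, and the ethyl member, -27.3 kcal/mol, about the same.

The next quantity is a length. How far apart are N7 and C6 at the saddle point? The optimised structures have an N7-C6 distance of 2.01 Å at the transition state of the ethyl member and an N7-C6 distance of 2.03 Å at the transition state of the methyl member. The remaining two structures show an N7-C6 distance of 2.02 Å at the transition state of the methoxymethyl member and an N7-C6 distance of 2.02 Å at the transition state of the allyl member.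

A length covers one bond only, and the step forms two. By bond order is meant the Wiberg bond order in the IAO basis, at B3LYP-D3(BJ)/def2-SVP. How far has each forming bond come in the ethyl member? N7-C6 stands at 43% of its change in bond order at the transition state of the ethyl member, and N8-C3 stands at 27% of its change in bond order. What does the mean of the two bonds give across the series? On average the two forming bonds stand at 35% of their change in bond order, and on average the two forming bonds stand at 34% of their change in bond order at the transition state of the methyl member. Likewise, on average the two forming bonds stand at 35% of their change in bond order at the transition state of the methoxymethyl member, and on average the two forming bonds stand at 34% of their change in bond order at the transition state of the allyl member. On the place of the saddle point along the path, the transition state is early in all four members.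

The last quantity is how evenly the two bonds change. Two of the structures carry a synchronicity of 0.78 at the transition state of the ethyl member and a synchronicity of 0.80 at the transition state of the methyl member. The remaining two carry a synchronicity of 0.80 at the transition state of the methoxymethyl member and a synchronicity of 0.79 at the transition state of the allyl member.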